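What do people mean by "the barrier" of this step, when one saddle point can be quoted as several different numbers?

Begin with the groups around the reacting atoms in `[N-:2]=[N+:8]=[N-:3].COc1ccc([CH2:6][S+:7](C)C)cc1>>COc1ccc([CH2:6][N:2]=[N+:8]=[N-:3])cc1.C[S:7]C`. C6 is a methylene carbon. It sits between an aromatic ring, which carries a methoxy group in the para position, and S7, a positively charged sulfur that bears two methyl groups. N2 is an end nitrogen of the negatively charged azide, joined to the central N8, with N3 at the other end. The N2-C6 bond forms and the C6-S7 bond breaks, and the sulfur leaves with its two methyl groups as dimethyl sulfide.

As drawn, from left to right, this step is a bimolecular nucleophilic substitution at an onium salt by an anion.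

From these structures one would expect an easy step. The forecaster reasoned that the sulfur should depart readily as an uncharged molecule. It reasoned that the para methoxy group should steady partial positive charge at the benzylic carbon. It expected azide to reach this primary carbon with ease. It expected the cost of desolvating both ions to offset part of their attraction. The forecaster judged the barrier above the separated ions from that balance. For the overall energy change, it reasoned that two oppositely charged ions turning into two neutral molecules should be favourable. It expected a carbon-nitrogen bond in place of a weak carbon-sulfur bond to add to that gain. The forecaster concluded that the step should run clearly downhill.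

Now let us turn to the calculation. Every barrier ahead belongs to one saddle point, and only the way of counting changes. Unless the sentence names something else, read every energy as electronic energy at ωB97M-V/def2-TZVP on geometries from B3LYP-D3(BJ)/ma-def2-SVP (with p functions on hydrogen) in a conductor-like polarizable continuum model of acetonitrile and every barrier as measured from the separated molecules; the geometries were optimised in that medium too.

On that footing, the calculation finds a barrier of 14.4 kcal/mol at ωB97M-V/def2-TZVP//B3LYP-D3(BJ)/ma-def2-SVP (with p functions on hydrogen) in a conductor-like polarizable continuum model of acetonitrile, in electronic energy, above the separated molecules. The blind forecast of 12.0 kcal/mol for the barrier in electronic energy above the separated molecules at ωB97M-V/def2-TZVP//B3LYP-D3(BJ)/ma-def2-SVP (with p functions on hydrogen) in a conductor-like polarizable continuum model of acetonitrile came out 2.4 kcal/mol too low.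

Now we walk through the kinds of energy, one at a time. Zero-point energy is the vibrational energy that a molecule keeps even in its lowest state. Including it brings a barrier of 13.5 kcal/mol at ωB97M-V/def2-TZVP//B3LYP-D3(BJ)/ma-def2-SVP (with p functions on hydrogen) in a conductor-like polarizable continuum model of acetonitrile, in electronic energy with zero-point energy, above the separated molecules. Enthalpy offers a barrier of 14.0 kcal/mol at ωB97M-V/def2-TZVP//B3LYP-D3(BJ)/ma-def2-SVP (with p functions on hydrogen) in a conductor-like polarizable continuum model of acetonitrile, in enthalpy, above the separated molecules. The move to free energy brings a barrier of 21.3 kcal/mol at ωB97M-V/def2-TZVP//B3LYP-D3(BJ)/ma-def2-SVP (with p functions on hydrogen) in a conductor-like polarizable continuum model of acetonitrile, in free energy (harmonic, 1 atm), above the separated molecules. The treatment of low modes comes next, with a barrier of 22.7 kcal/mol at ωB97M-V/def2-TZVP//B3LYP-D3(BJ)/ma-def2-SVP (with p functions on hydrogen) in a conductor-like polarizable continuum model of acetonitrile, in free energy (low modes after Grimme, 1 atm), above the separated molecules. Change the standard state and the harmonic route arrives at a barrier of 19.4 kcal/mol at ωB97M-V/def2-TZVP//B3LYP-D3(BJ)/ma-def2-SVP (with p functions on hydrogen) in a conductor-like polarizable continuum model of acetonitrile, in free energy (harmonic, 1 M), above the separated molecules. The low-mode route, under that same change, arrives at a barrier of 20.8 kcal/mol at ωB97M-V/def2-TZVP//B3LYP-D3(BJ)/ma-def2-SVP (with p functions on hydrogen) in a conductor-like polarizable continuum model of acetonitrile, in free energy (low modes after Grimme, 1 M), above the separated molecules.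

There is one more question to ask of any of these values: where does the count begin? Everything so far starts from the separated molecules. The two partners can also sit together as a complex at the reactant end of the path, and that minimum is a starting point of its own. From that complex, the climb to the same saddle point is a barrier of 20.5 kcal/mol at ωB97M-V/def2-TZVP//B3LYP-D3(BJ)/ma-def2-SVP (with p functions on hydrogen) in a conductor-like polarizable continuum model of acetonitrile, in electronic energy, above the complex of the two partners. The low-mode count from the complex comes to a barrier of 19.3 kcal/mol at ωB97M-V/def2-TZVP//B3LYP-D3(BJ)/ma-def2-SVP (with p functions on hydrogen) in a conductor-like polarizable continuum model of acetonitrile, in free energy (low modes after Grimme, 1 atm), above the complex of the two partners.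

Where does the step lead in the end? The step shows a -11.4 kcal/mol reaction energy at ωB97M-V/def2-TZVP//B3LYP-D3(BJ)/ma-def2-SVP (with p functions on hydrogen) in a conductor-like polarizable continuum model of acetonitrile, in electronic energy, between the minima at the two ends of the path. It also shows a -13.3 kcal/mol reaction energy at ωB97M-V/def2-TZVP//B3LYP-D3(BJ)/ma-def2-SVP (with p functions on hydrogen) in a conductor-like polarizable continuum model of acetonitrile, in electronic energy, between the separate, relaxed molecules of the two sides. The blind forecast of -30.0 kcal/mol for the reaction energy in electronic energy between the separate, relaxed molecules of the two sides at ωB97M-V/def2-TZVP//B3LYP-D3(BJ)/ma-def2-SVP (with p functions on hydrogen) in a conductor-like polarizable continuum model of acetonitrile came out 16.7 kcal/mol too low.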